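Bonds to sort out in `C/[CH:8]=[N+:9](/C)[O-:6].N#C[C:2]#[C:4]C#N>>C[C@H:8]1[N:9](C)[O:6][C:4](C#N)=[C:2]1C#N`: C8-C2 forms and O6-C4 forms, and no atom leaves either partner, so nothing breaks outright.

As drawn, from left to right, this step is a 1,3-dipolar cycloaddition of a nitrone to an alkyne.

Left side, the nitrone: C8 carries one hydrogen and a methyl group and is double-bonded to N9. N9 carries a second methyl group and O6, with a formal plus charge on N9 and a formal minus charge on O6. Left side, the alkyne: C2 and C4 are joined by a triple bond, each carries one cyano group, and neither carries a hydrogen.

Right side: one neutral molecule, a five-membered ring of C8, N9, O6, C4 and C2, in that order. C8-N9 drops to a single bond. C2-C4 drops to a double bond, and that double bond lies inside the ring. The formal charges on N9 and O6 are gone. C8 now has four different neighbours, N9, C2, a methyl group and one hydrogen, and is drawn as a stereocentre of one configuration. C4 bears O6 and a cyano group; C2 bears C8 and a cyano group.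

One set of geometries, optimised at B3LYP-D3(BJ)/def2-SVP, serves both levels; reaction energies are differences between the separate, relaxed molecules of the two sides; the energies are electronic, in the gas phase. At B3LYP-D3(BJ)/def2-SVP this step's reaction energy is -47.4 kcal/mol; at B3LYP-D3(BJ)/def2-TZVP it is -41.7 kcal/mol; the shift is +5.7 kcal/mol. Among the 416 steps counted for this class, the median shift is +7.6 kcal/mol and eight of ten fall between +6.4 kcal/mol and +8.9 kcal/mol; among those counted, this step lies under that span. With a further step of this class in hand, its reaction energy at B3LYP-D3(BJ)/def2-SVP plus 7.6 kcal/mol stands for the one at B3LYP-D3(BJ)/def2-TZVP; the margin is 1.3 kcal/mol, as far as that span reaches from the median; that margin is on the change of level alone. This step by the rule: -47.4 kcal/mol plus 7.6 kcal/mol comes to -39.8 kcal/mol, against -41.7 kcal/mol at B3LYP-D3(BJ)/def2-TZVP; 1.9 kcal/mol apart, outside the margin. On the same geometries the more reliable ωB97M-V/def2-TZVP gives this step a reaction energy of -52.7 kcal/mol.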